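`N#C[C:4]([CH:2]=[CH2:1])=[CH2:6].C1CC1[CH:7]=[S:9]`

The ring in which the bonds change has six atoms, C1, C2, C4, C6, C7 and S9, and the reaction as drawn is `N#C[C:4]([CH:2]=[CH2:1])=[CH2:6].C1CC1[CH:7]=[S:9]>>N#C[C:4]1=[CH:2][CH2:1][S:9][C@@H:7](C2CC2)[CH2:6]1`.

The step drawn here, read from left to right, is a hetero-Diels-Alder reaction of a diene with a thiocarbonyl compound.

Which bonds change? Two bonds form, C6-C7 and C1-S9. C7-S9, C2-C1 and C6-C4 each drop to a single bond, and C4-C2 rises to a double bond. The cyano group stands on C4 and the cyclopropyl group on C7. The shape of the transition state is exo.

How high is the saddle point? Energies are given in electronic energy at ωB97M-V/def2-TZVP//B3LYP-D3(BJ)/def2-SVP in the gas phase and a barrier is counted from the separated molecules, unless something else is named. On that footing, the calculation finds a barrier of 12.4 kcal/mol above the separated molecules, in electronic energy at ωB97M-V/def2-TZVP//B3LYP-D3(BJ)/def2-SVP in the gas phase.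

Does that number stay put when the kind of energy changes? With zero-point energy, the step has a barrier of 13.7 kcal/mol above the separated molecules, in electronic energy with zero-point energy at ωB97M-V/def2-TZVP//B3LYP-D3(BJ)/def2-SVP in the gas phase. The enthalpy of activation is the difference in heat content between the saddle point and the separated molecules. In enthalpy, the step shows a barrier of 13.2 kcal/mol above the separated molecules, in enthalpy at ωB97M-V/def2-TZVP//B3LYP-D3(BJ)/def2-SVP in the gas phase. The free energy brings a barrier of 26.5 kcal/mol above the separated molecules, in free energy (harmonic, 1 atm) at ωB97M-V/def2-TZVP//B3LYP-D3(BJ)/def2-SVP in the gas phase. Grimme's treatment of the low modes gives a barrier of 27.2 kcal/mol above the separated molecules, in free energy (low modes after Grimme, 1 atm) at ωB97M-V/def2-TZVP//B3LYP-D3(BJ)/def2-SVP in the gas phase. The other standard state comes next, with a barrier of 24.6 kcal/mol above the separated molecules, in free energy (harmonic, 1 M) at ωB97M-V/def2-TZVP//B3LYP-D3(BJ)/def2-SVP in the gas phase. With both changes in place, the step has a barrier of 25.3 kcal/mol above the separated molecules, in free energy (low modes after Grimme, 1 M) at ωB97M-V/def2-TZVP//B3LYP-D3(BJ)/def2-SVP in the gas phase.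

What happens when the structures stay and the level changes? One set of structures, the saddle point and the minima on both sides as optimised at B3LYP-D3(BJ)/def2-SVP, gives a barrier in electronic energy above the separated molecules in the gas phase of 6.2 kcal/mol at B3LYP-D3(BJ)/def2-SVP, 9.1 kcal/mol at B3LYP-D3(BJ)/def2-TZVP, 6.8 kcal/mol at PBE0-D3(BJ)/def2-TZVP, 11.2 kcal/mol at ωB97X-D/def2-SVP and 12.4 kcal/mol at ωB97M-V/def2-TZVP.

Each level can also be set against the one that made the geometries. With B3LYP-D3(BJ)/def2-SVP as the reference, B3LYP-D3(BJ)/def2-TZVP//B3LYP-D3(BJ)/def2-SVP gives a barrier, counted from the separated molecules, that is 2.9 kcal/mol higher, in electronic energy in the gas phase. Next, with B3LYP-D3(BJ)/def2-SVP as the reference, PBE0-D3(BJ)/def2-TZVP//B3LYP-D3(BJ)/def2-SVP moves the barrier, counted from the separated molecules, by no more than 0.6 kcal/mol, in electronic energy in the gas phase: the two values count as about the same. Then, with B3LYP-D3(BJ)/def2-SVP as the reference, ωB97X-D/def2-SVP//B3LYP-D3(BJ)/def2-SVP gives a barrier, counted from the separated molecules, that is 5.0 kcal/mol higher, in electronic energy in the gas phase.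

And a surrounding solvent? Four continuum settings are at hand. At B3LYP-D3(BJ)/def2-SVP, in electronic energy, a conductor-like polarizable continuum model of acetonitrile in place of the gas phase moves the barrier, counted from the separated molecules, by 0.8 kcal/mol: the two values count as about the same. Next, at B3LYP-D3(BJ)/def2-SVP, in electronic energy, the SMD (solvation model based on density) continuum model of acetonitrile in place of the gas phase moves the barrier, counted from the separated molecules, by 0.4 kcal/mol: the two values count as about the same. Then, at B3LYP-D3(BJ)/def2-SVP, in electronic energy, a conductor-like polarizable continuum model of toluene in place of the gas phase moves the barrier, counted from the separated molecules, by 0.4 kcal/mol: the two values count as about the same. Finally, at B3LYP-D3(BJ)/def2-SVP, in electronic energy, the SMD (solvation model based on density) continuum model of toluene in place of the gas phase moves the barrier, counted from the separated molecules, by 0.5 kcal/mol: the two values count as about the same.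

Where does the step lead, once `N#CC1=CCS[C@@H](C2CC2)C1` has formed? The step has a reaction energy of -36.1 kcal/mol between the minima at the two ends of the path, in electronic energy at B3LYP-D3(BJ)/def2-SVP in the gas phase. The path shows a reaction energy of -39.1 kcal/mol between the minima at the two ends of the path, in electronic energy at ωB97M-V/def2-TZVP//B3LYP-D3(BJ)/def2-SVP in the gas phase.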